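`O=[C:3]=[CH:5]Cl.COC=[C:6]=[O:1]`

Which bonds have to be made and broken among C3, C5, C6 and O1 in `O=[C:3]=[CH:5]Cl.COC=[C:6]=[O:1]>>CO/C=[C:6]1\[C@H:5](Cl)[C:3](=O)[O:1]1`? As drawn, from left to right, this step is a [2+2] cycloaddition of two ketenes to a 4-alkylidene beta-lactone (the diketene type).

Two bonds form: C5-C6 and C3-O1. The first of these joins carbon to carbon, and the other joins carbon to oxygen, and each links one ketene to the other. No bond is broken outright. Each ketene gives up one double bond instead: C5-C3 drops to a single bond, and C6-O1 drops to a single bond.

What does each molecule bring to these bonds? The molecule `O=[C:3]=[CH:5]Cl` is chloroketene. Its central carbon is C3, which is double-bonded to an unlabelled oxygen atom and also to C5. C5 is the end carbon of the ketene, and it bears a hydrogen atom and a chlorine atom. The molecule `COC=[C:6]=[O:1]` is methoxyketene. Its central carbon is C6, which is double-bonded to O1 and also to a carbon bearing a hydrogen atom and the methoxy group.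

Which parts of each ketene stay out of the new bonds? The unlabelled oxygen on C3 forms no new bond. The carbon bearing the methoxy group forms none either, and it stays double-bonded to C6.

What is new in the product `CO/C=[C:6]1\[C@H:5](Cl)[C:3](=O)[O:1]1`? It has a four-membered ring of C5, C6, O1 and C3. C3 now bears the ring oxygen O1 beside its outer carbonyl oxygen. C5 now bears C6 and is a stereocentre as drawn, with its hydrogen and chlorine atoms in place. C6 now bears O1 in the ring and an outer double bond to the carbon with the methoxy group.

Barriers from the separated molecules, in electronic energy, in the gas phase, on geometries optimised at B3LYP-D3(BJ)/def2-SVP. The barrier of this step: 14.8 kcal/mol at M06-2X/def2-TZVP; 13.9 kcal/mol at ωB97M-V/def2-TZVP; the move, -0.9 kcal/mol. The 266 steps of its class computed alike show -0.9 kcal/mol in the median for that change, eight of ten between -1.8 kcal/mol and -0.3 kcal/mol: this step lies inside that span. A next step of this class computed alike: its barrier at M06-2X/def2-TZVP plus the class's median, give or take 0.9 kcal/mol, is what to expect at ωB97M-V/def2-TZVP: it held in eight of ten or more of these steps. For this step the sum is 13.9 kcal/mol and the barrier at ωB97M-V/def2-TZVP 13.9 kcal/mol: 0.0 kcal/mol apart, within the allowance.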